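In `CC(N)([C:5](N)=[O:7])[CH:1](C)[CH2:6][OH:9]>>CC1(N)[C:5](N)([OH:7])[CH:1]1C.[O:9]=[CH2:6]`, C1-C5 and O7-H9 have to be made, and C1-C6 and O9-H9 have to be broken. This step is classed by the bonds that change in it: a carbon-carbon bond forms, a hydrogen-oxygen bond forms, a carbon-carbon bond breaks, a hydrogen-oxygen bond breaks, a carbon-oxygen single bond becomes a double bond and a carbon-oxygen double bond becomes a single bond; the other members are steps that start from one molecule, taken from two public data sets and computed anew, that share this pattern. Membership goes by the changing bonds and by which of them share an atom, not by what else the molecule bears; the largest member has 10 non-hydrogen atoms.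

The starting material `C[CH:1]([CH2:6][OH:9])C(C)(N)[C:5](N)=[O:7]` is an open-chain compound with a primary amide at one end and a primary alcohol at the other. Two neighbouring carbons stand between these ends. The unlabelled one is quaternary: it carries a methyl group, an amino group, the amide carbon C5 and the carbon C1. C1 carries one hydrogen, a methyl group, that quaternary carbon and the methylene carbon C6. C5 carries O7 as its carbonyl oxygen and the amide nitrogen with its two hydrogens. C6 carries two hydrogens and O9, and O9 carries H9, the hydroxyl hydrogen. C1 and C5 are both bound to the quaternary carbon, so the new C1-C5 bond closes a ring there. H9 passes from O9 to O7, the C6-O9 bond rises to a double bond and the C5-O7 bond drops to a single bond. At the saddle point, the reacting atoms C1, C5, O7, H9, O9 and C6 form a ring of six atoms.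

One molecule gives two. New in `C[CH:1]1C(C)(N)[C:5]1(N)[OH:7]` is a three-membered carbon ring made of C1, C5 and the quaternary carbon, with C5 now bearing an amino group and a hydroxyl group, and C1 a hydrogen and a methyl group. The second product, `[CH2:6]=[O:9]`, is formaldehyde, built from C6 and O9.

Barriers from the minimum at the reactant end of the path, in electronic energy, in the gas phase, on geometries optimised at B3LYP-D3(BJ)/def2-SVP. From M06-2X/def2-TZVP to ωB97M-V/def2-TZVP this step's barrier goes from 67.8 kcal/mol to 69.5 kcal/mol: by +1.7 kcal/mol. The class's own record, 178 steps computed alike: a median move of +0.4 kcal/mol, eight of ten from -0.5 kcal/mol to +2.2 kcal/mol: this step lies inside that span. +0.4 kcal/mol: so small is the class's median move between M06-2X/def2-TZVP and ωB97M-V/def2-TZVP; for a next step of this class computed alike the allowance is what matters, 1.8 kcal/mol around the barrier at M06-2X/def2-TZVP with the median added; eight of ten or more of the counted steps lay inside. Left as it stands, this step's 67.8 kcal/mol at M06-2X/def2-TZVP lies 1.7 kcal/mol from its barrier at ωB97M-V/def2-TZVP; the class's median added gives a sum of 68.2 kcal/mol, 1.3 kcal/mol away: within the allowance. This step is one of the 178 steps counted.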